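Which bonds change in this step, and how far is its barrier corrected?

In `C=[CH:4][C@H:2](O)[C:8](C)(C)[OH:1]>>C[C:8](C)=[CH:2]O.C=[CH:4][OH:1]`, the bond to make is C4-O1, and the bonds to break are C2-C4 and C8-O1. In this step, as in every member of its class, a carbon-oxygen bond forms, a carbon-carbon bond breaks, a carbon-oxygen bond breaks and a carbon-carbon single bond becomes a double bond; the members are steps that start from one molecule, all from two public data sets and recomputed here. For the class it counts which bonds change and which of them share an atom, nothing else in the molecule; no member has more than 10 non-hydrogen atoms.

The reactant `C=[CH:4][C@H:2](O)[C:8](C)(C)[OH:1]` is a single open-chain molecule with six carbons and two hydroxyl groups. Its chain starts at a methylene end, which is double-bonded to C4. C4 bears one hydrogen and is joined by a single bond to C2. C2 is a stereocentre: beside C4 and C8 it bears a hydrogen and one of the hydroxyl groups. C8 bears two methyl groups and the other hydroxyl group, whose oxygen is O1, and C8 and C2 are joined by a single bond. At the saddle point, the reacting atoms O1, C8, C2 and C4 form a ring of four atoms. Two molecules come out of the step. In `C[C:8](C)=[CH:2]O`, C8-C2 rises to a double bond, with the two methyl groups on C8 and a hydrogen and a hydroxyl group on C2. In `C=[CH:4][OH:1]`, C4 now bears O1 as its hydroxyl group.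

Measured from the minimum at the reactant end of the path, the two barriers share one level, B3LYP-D3(BJ)/def2-SVP in the gas phase, which also gave geometries and harmonic frequencies; in this class one molecule passes through the saddle point. A barrier with zero-point energy is the electronic barrier plus the change in the energy that vibrations retain at absolute zero. This step's barrier is 73.1 kcal/mol in electronic energy and 70.2 kcal/mol with zero-point energy: a correction of -2.9 kcal/mol. 325 steps counted for the class: a median correction of -3.1 kcal/mol, four in five between -4.3 kcal/mol and -2.0 kcal/mol; this step's correction lies inside that range. With only the electronic barrier of a further step in hand: take off 3.1 kcal/mol, keep 1.2 kcal/mol as margin; at least four of five counted steps lay inside. Here: 73.1 kcal/mol less 3.1 kcal/mol leaves 70.0 kcal/mol, against 70.2 kcal/mol computed: 0.2 kcal/mol apart, inside the margin.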